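What changes in the step `C[C:4](O)=[O:3].[H]/N=[C:2](\N)[N:8](C)N>>[H]/N=[C:2](\N)[O:3][C:4](C)(O)[N:8](C)N`, and what barrier does it carry in two kinds of calculation?

N8-C4 and C2-O3 have to be made, N8-C2 has to be broken, and C4-O3 drops to a single bond. What is called its class here: steps of two public data sets, computed anew, whose bonds form, break and change in order between the same elements and in the same pattern as this one's.

The two partners are acetic acid, `C[C:4](=[O:3])O`, and a substituted guanidine, `[H]/N=[C:2](\N)[N:8](C)N`. Both are neutral as drawn. In the acid, C4 is the carboxyl carbon: it bears a methyl group and a hydroxyl group and is double-bonded to O3. In the guanidine, C2 is the carbon bound to all three nitrogens: the imine nitrogen with its hydrogen, the nitrogen of an amino group, and N8. N8 carries a methyl group and a second amino group, whose nitrogen is bonded directly to it. The methyl groups, the hydroxyl group on C4 and the imine and amino groups on C2 stay where they are drawn, and no hydrogen changes its atom in this step.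

The step therefore hands N8 from C2 to C4, while O3 stays on C4 and takes up C2 as a new partner. At the saddle point the reacting atoms form a ring of four atoms, running C2, N8, C4, O3.

The two molecules end as one, `[H]/N=[C:2](\N)[O:3][C:4](C)(O)[N:8](C)N`. O3 now links C2 and C4. C2 bears O3 in the place of N8, and C4 has four single bonds, to its methyl group, its hydroxyl group, O3 and N8.

Counted from the separated molecules: electronic energies, gas phase, geometries from B3LYP-D3(BJ)/def2-SVP throughout. 46.7 kcal/mol at B3LYP/def2-SVP, 38.3 kcal/mol at B3LYP-D3(BJ)/def2-SVP: this step's barrier moves by -8.4 kcal/mol between the two. That move has a median of -5.4 kcal/mol in its class (121 steps computed alike) and runs from -7.3 kcal/mol to -4.1 kcal/mol in eight of ten: this step lies under the lower end of that span. A next step of this class computed alike: its barrier at B3LYP/def2-SVP plus the class's median, give or take 1.9 kcal/mol, is what to expect at B3LYP-D3(BJ)/def2-SVP: it held in eight of ten or more of these steps. This step's own sum, 41.3 kcal/mol, misses its barrier at B3LYP-D3(BJ)/def2-SVP by 3.0 kcal/mol: more than the allowance; taken as it is, the barrier at B3LYP/def2-SVP misses that at B3LYP-D3(BJ)/def2-SVP by 8.4 kcal/mol; this step is one of the 121 steps counted.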